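`C/[C:9](C1OCCO1)=[S+:3]\[O-:5].FC(F)(F)[CH:6]=[CH2:8]>>C[C@@:9]1(C2OCCO2)[S:3][O:5][CH2:8][C@@H:6]1C(F)(F)F`

`C/[C:9](C1OCCO1)=[S+:3]\[O-:5].C[CH:6]=[CH2:8]>>C[C@:9]1(C2OCCO2)[S:3][O:5][CH2:8][C@H:6]1C`

The two reactions drawn here belong to one class: read from left to right, each is a 1,3-dipolar cycloaddition of a sulfine (a thiocarbonyl oxide) to an alkene.

The single change between the two structures is the group on C6: the trifluoromethyl member carries a trifluoromethyl group there, the methyl member a methyl group. In each alkene, C6 is the substituted carbon and C8 the methylene end, and the methyl member's alkene is propene. The sulfine is the same molecule in both reactions. Its C9 is doubly bonded to S3, S3 bears a formal positive charge, and O5, singly bonded to S3, bears a formal negative charge. C9 also carries a methyl group and a dioxolane ring, attached through the ring carbon that stands between the two ring oxygens. Two bonds form in both reactions, C9-C6 and O5-C8, and no bond breaks as drawn. C9-S3 drops to a single bond, and C6-C8 drops to a single bond. C6 is one end of the new C9-C6 bond, so the varied group sits directly on a reacting atom. Each product is a saturated five-membered ring of C9, S3, O5, C8 and C6, with sulfur and oxygen adjacent and no formal charges. In it, C9 holds the methyl group and the dioxolane ring, C8 is a methylene group bonded to O5, and C6 holds the varied group and one hydrogen; C9 and C6 are stereocentres.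

Electronic energy and the gas phase hold for every barrier here; a gap is called only where it is larger than 1.0 kcal/mol; the geometries come from B3LYP-D3(BJ)/def2-SVP for both levels; both members' barriers are counted from the separated molecules. At B3LYP-D3(BJ)/def2-SVP, the trifluoromethyl member has a barrier of 10.8 kcal/mol and the methyl member one of 13.4 kcal/mol; between the two lies a gap of 2.6 kcal/mol, the trifluoromethyl member being the lower. For the trifluoromethyl member the barrier at B3LYP-D3(BJ)/def2-TZVP is 21.8 kcal/mol, for the methyl member it is 22.3 kcal/mol: 0.5 kcal/mol apart, and so too close to call. Between B3LYP-D3(BJ)/def2-SVP and B3LYP-D3(BJ)/def2-TZVP the two barriers move by +11.0 kcal/mol (the trifluoromethyl member) and +8.9 kcal/mol (the methyl member); the methyl member's barrier less the trifluoromethyl member's makes a gap of +2.6 kcal/mol before the change and of +0.5 kcal/mol after, a move of 2.1 kcal/mol. Across 436 counted pairs of 356 reactions in this class, the same change of level moves a barrier by 9.1 kcal/mol in the median and a pair's gap by 0.9 kcal/mol, sizes without sign; eight of ten gaps move by 1.5 kcal/mol or less; of the 297 pairs whose gap is called at B3LYP-D3(BJ)/def2-SVP, the order is kept at B3LYP-D3(BJ)/def2-TZVP by 243, turned round by none and too close to call for 54; this pair is among those counted. Where a further pair of the class comes in, the gap at B3LYP-D3(BJ)/def2-TZVP is usually found within 1.5 kcal/mol of the gap at B3LYP-D3(BJ)/def2-SVP; the barriers themselves move at least twice as far: 9.1 kcal/mol in the median against 0.9 kcal/mol; the 1.5 kcal/mol comes from the spread of the gaps' moves and holds nothing of the error of either level. This pair's gap moves by 2.1 kcal/mol, beyond the 1.5 kcal/mol that eight of ten keep; the trifluoromethyl member has the lower barrier at B3LYP-D3(BJ)/def2-SVP; at B3LYP-D3(BJ)/def2-TZVP the two are too close to call.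

How often such an estimate holds was counted on some computed cases of the class; for further cases it may hold less often.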